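What has to be known about the step `O[C@H]1C[N:3]2[CH2:5][C@@H:2]12>>O[C@H]1C[N+:3]([CH2-:5])=[CH:2]1` before any number is asked for? The forecaster reasoned that the two electrons of the breaking bond would not be shared, and that the cleavage would therefore be heterolytic.

What can the drawing alone establish? N3, C5 and C2 make up a three-membered ring. N3 and C2 also belong to a four-membered ring with the hydroxyl-bearing carbon and a methylene group. C5-C2 breaks and N3-C2 rises to a double bond. C5 remains as a methylene end on N3, and the product is drawn with a positive charge on N3 and a negative charge on C5.

Everything past that point is expectation. The forecaster reasoned that C5 would be a poor place for a negative charge, with only the neighbouring positive nitrogen to hold it. It thought that a double bond confined to a four-membered ring would add to the cost. The forecaster concluded that the product would lie uphill, and it expected the barrier to sit a little above that reaction energy. It reasoned that an uphill, charge-separating cleavage should have a transition state resembling the product. It expected C5-C2 to be stretched past its normal length at that point, though not yet separated.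

So four questions wait for an answer: how the path is built, how long the breaking bond gets, how far the bonds have come at the saddle point, and what the climb costs.

The build of the path needs only one line. The path has a single stage.

Now the breaking bond. The optimised structures have C5-C2 at 1.48 Å at the reactant end of the path and C5-C2 at 2.41 Å at the transition state. The forecast of 2.15 Å for C5-C2 is 0.26 Å shorter than the calculated value.

A length alone leaves the electrons unaccounted for, so what do the atoms carry? Bond orders are Wiberg bond orders in the IAO basis and charges are IAO charges. For C5 the calculation has a charge of -0.17 e on C5 at the reactant end of the path, then a charge of -0.08 e on C5 at the transition state. For C2 the pair is a charge of -0.07 e on C2 at the reactant end of the path and a charge of -0.31 e on C2 at the transition state.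

How far have the bonds themselves come? The computed structure has C5-C2 with a bond order of 0.27, N3-C5 with a bond order of 1.63 and N3-C2 with a bond order of 0.65. C5-C2 stands at 117% of its change in bond order. The blind forecast that the transition state would be late holds: the saddle point is late.

That leaves the energy, and a sceptic wants to know what the figures refer to. Unless something else is named, an energy here is an electronic energy at B3LYP-D3(BJ)/def2-SVP in the gas phase, and a barrier is counted from the minimum at the reactant end of the path. The far end of the path comes out with a reaction energy in electronic energy between the minima at the two ends of the path at B3LYP-D3(BJ)/def2-SVP in the gas phase that comes to 8.4 kcal/mol.

How high is the saddle point itself, and does the answer depend on the method? One recalculation yields a barrier in electronic energy above the minimum at the reactant end of the path at M06-2X/def2-TZVP//B3LYP-D3(BJ)/def2-SVP in the gas phase that comes to 72.8 kcal/mol. Another yields a barrier in electronic energy above the minimum at the reactant end of the path at ωB97M-V/def2-TZVP//B3LYP-D3(BJ)/def2-SVP in the gas phase that comes to 69.6 kcal/mol. The reference figure is a barrier in electronic energy above the minimum at the reactant end of the path at B3LYP-D3(BJ)/def2-SVP in the gas phase that comes to 67.0 kcal/mol. The blind forecast of 50.0 kcal/mol for the barrier in electronic energy above the minimum at the reactant end of the path at B3LYP-D3(BJ)/def2-SVP in the gas phase lies 17.0 kcal/mol under the calculated value. At this level the barrier also sits further above the reaction energy than the forecaster expected. For steps of this kind the more reliable ωB97M-V/def2-TZVP puts the reaction energy about 10 kcal/mol higher than B3LYP-D3(BJ)/def2-SVP does, which would make it about +18 kcal/mol for this step.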